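`[N-:7]=[N+:2]=[N-:4].COC[CH2:9][Br:1]`

Let us start at the board with the bonds themselves: N7-C9 forms and C9-Br1 breaks. That is the whole of what the drawing asks for. On the left we have the azide anion, `[N-:7]=[N+:2]=[N-:4]`, three nitrogens in a row with a formal negative charge on each terminal atom and a positive one on N2. Beside it stands the bromide `COC[CH2:9][Br:1]`, a chain of methoxy group, methylene, and then the methylene C9 that carries Br1. On the right we draw `COC[CH2:9][N:7]=[N+:2]=[N-:4]` and the free anion `[Br-:1]`. So C9 exchanges one partner for another, N7 ends up attached to carbon, and the negative charge leaves with bromine.

What do we want to know as we walk along? Where on the way does the transition state lie? Do the two bonds at C9 change as a pair, or one and then the other? And how high is the top?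

We need conventions on the board, so we write them down once. For the energies, the level is B3LYP-D3(BJ)/ma-def2-SVP (with p functions on hydrogen) in a conductor-like polarizable continuum model of acetonitrile and the energies are given in electronic energy, unless something else is named; a barrier is counted from the complex of the two partners; the geometries were optimised in that medium too. For the bonds, bond orders are Wiberg bond orders in the IAO basis.

Now we walk from the reactant end. We keep our eyes on C9 and on the two distances that meet there, the one to nitrogen and the one to bromine. In the calculation, at 26% of the stretch of the path in which the bonds change the electronic energy at B3LYP-D3(BJ)/ma-def2-SVP (with p functions on hydrogen) in a conductor-like polarizable continuum model of acetonitrile is 14.0 kcal/mol above the complex of the two partners, with N7-C9 at 2.44 Å (bond order 0.13), C9-Br1 at 2.35 Å (0.68).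

Where is the top of the hill relative to that? On the computed path, the transition state comes at 41% of the stretch of the path in which the bonds change. Its height is what we ask next. The path's own level yields a barrier in electronic energy above the complex of the two partners at B3LYP-D3(BJ)/ma-def2-SVP (with p functions on hydrogen) in a conductor-like polarizable continuum model of acetonitrile that comes to 15.8 kcal/mol. Right beside it we write the second value, on the same geometries, a barrier in electronic energy above the complex of the two partners at ωB97M-V/def2-TZVP//B3LYP-D3(BJ)/ma-def2-SVP (with p functions on hydrogen) in a conductor-like polarizable continuum model of acetonitrile that comes to 19.9 kcal/mol.

Beyond the top we look at the same two contacts again, now near the product end, where the drawing has nitrogen attached to C9 and bromide on its own. There, at 98% of the stretch of the path in which the bonds change the electronic energy at B3LYP-D3(BJ)/ma-def2-SVP (with p functions on hydrogen) in a conductor-like polarizable continuum model of acetonitrile is 11.9 kcal/mol below the complex of the two partners, with N7-C9 at 1.58 Å (bond order 0.87), C9-Br1 at 2.99 Å (0.03).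

That leaves the question of sequence at C9, which we asked at the start and have left open on the board. Is there an order in which the two bonds go? The analysis of the bond orders says that along the path C9-Br1 changes before N7-C9.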